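Which bonds have to be made and broken in `CC(C)[C:9](/[CH:3]=[N:6]/C)=[CH:8]/[O:7][C:4](C)=O>>CC(C)/[C:9](=[CH:3]/[N:6](C)[C:4](C)=O)[CH:8]=[O:7]`? As drawn, from left to right, this step is a 1,5-shift of an acyl group from oxygen to nitrogen. You can read the answer off the labels: N6-C4 is the new bond, and O7-C4 is lost. What is C4 here? It is the carbonyl carbon of an acetyl group, carrying a methyl group and a carbonyl oxygen as well as its bond to O7.

Now, what is the molecule on the left? It is an open chain with no ring, an imine and an enol ester joined at C9. N6 is the imine nitrogen, with a methyl group of its own and a double bond to C3. C3 is attached to C9, which carries an isopropyl group and has a double bond to C8. C8 bears O7, the ester oxygen that holds the acetyl group.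

And the molecule on the right? It is an isomer of the first, an amide and an aldehyde in one chain. N6 is the amide nitrogen, bonded to C4, and O7 is the aldehyde oxygen on C8.

What happens along the chain between them? C3-C9 rises to a double bond and C8-O7 rises to a double bond. N6-C3 drops to a single bond and C9-C8 drops to a single bond.

Each reaction energy is the difference between the reactant and the product, each at its lowest located minimum: what the product side has, less what the reactant side has; the class is one in which one molecule becomes another; geometries, harmonic frequencies and energies are all computed at B3LYP-D3(BJ)/def2-SVP in the gas phase; free energies are for ideal gases at 298.15 K, each species at 1 atm. For this step the calculation gives a reaction energy of -4.8 kcal/mol in electronic energy and of -4.6 kcal/mol in free energy: its correction is +0.2 kcal/mol. This correction is made of +0.4 kcal/mol in zero-point energy and thermal enthalpy and -0.2 kcal/mol in the entropy term. Whatever the class, over 14,077 computed steps in which one molecule becomes another, the largest with 26 non-hydrogen atoms, the middle one of the corrections is 0.0 kcal/mol; four in five stay between -1.7 kcal/mol and +2.8 kcal/mol; a step of an unknown class can go by its electronic reaction energy alone, give or take 2.8 kcal/mol. Within the class, over 156 counted steps, the correction has its median at +1.4 kcal/mol; +0.5 kcal/mol to +2.4 kcal/mol holds four of five; this step lies under that range. The class's rule gives a further step's reaction energy in free energy as its electronic reaction energy plus 1.4 kcal/mol, give or take 1.0 kcal/mol, that range's farthest reach from its median; what the margin covers is the correction's spread, not the error of a reaction energy. Worked on this step, the rule by the count of molecules keeps -4.8 kcal/mol; computed: -4.6 kcal/mol; 0.2 kcal/mol apart, inside the count's margin of 2.8 kcal/mol. The class's rule on this step: -4.8 kcal/mol plus 1.4 kcal/mol gives -3.4 kcal/mol, 1.2 kcal/mol from the computed -4.6 kcal/mol, outside the class's margin of 1.0 kcal/mol; the nearer estimate is the coarser one.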